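Start with the ring where the bonds change, here inside the whole step as drawn: `O=[S@:3]1[CH2:9][C:6](c2ccccc2Cl)=[CH:2][CH2:7][O:8]1>>O=[S:3]=[O:8].Clc1ccccc1[C:6](=[CH2:9])[CH:2]=[CH2:7]`. The step drawn here, read from left to right, is a retro-hetero-Diels-Alder loss of sulfur dioxide from a sultine to a diene.

Walk round the ring of the sultine on the left. From S3 it goes to C9, on to C6, across the double bond to C2, then to C7, then to O8, and O8 closes back onto S3. That makes six ring members: one sulfur, one oxygen, four carbons. Outside the ring, S3 carries one further oxygen, joined by a double bond, and S3 is drawn as a stereocentre. C9 and C7 are both methylene carbons, C9 bound to sulfur and C7 bound to oxygen. C2 carries one hydrogen. C6 carries the one substituent on the ring's carbons, an ortho-chlorophenyl group.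

Two bonds break: C9-S3, the carbon-sulfur bond, and C7-O8, the carbon-oxygen bond. Both lie in the ring, and between them they hold the sulfur-oxygen unit on the four-carbon chain. One molecule goes in and two come out. In the chain, C9-C6 rises to a double bond, C2-C7 rises to a double bond, and C6-C2 drops to a single bond. On the other side, O8-S3 rises to a double bond.

The small product is `O=[S:3]=[O:8]`, sulfur dioxide, holding S3, O8 and the oxygen that stood outside the ring. The other product is the diene `Clc1ccccc1[C:6](=[CH2:9])[CH:2]=[CH2:7]`, a chain of C9, C6, C2 and C7 with methylene carbons at both ends. The ortho-chlorophenyl group stays on C6, an inner carbon of the diene, and C2, the other inner carbon, keeps its hydrogen.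

Now look at what stands beside each breaking bond. C9-S3 has the substituted C6 right next to its carbon and the extra oxygen on its sulfur. C7-O8 has C2, with its one hydrogen, next to its carbon, and its oxygen is bound to S3. At the saddle point the reacting atoms form a ring of six atoms, and the shape is exo.

Counted from the minimum at the reactant end of the path, the energies are electronic, at B3LYP-D3(BJ)/def2-SVP in the gas phase; how far a bond has come is measured by the share made of its change in Wiberg bond order from end to end of the path. The step has a barrier of 19.6 kcal/mol and a reaction energy of +8.3 kcal/mol. The saddle point has C9-S3 at 2.28 Å (bond order 0.41) and C7-O8 at 2.01 Å (bond order 0.37). On the mean the two breaking bonds have come 56% of their way at the saddle point; the 276 steps of its class computed alike show a median of 55%, eight of ten between 53% and 57%: this step lies at the upper edge of that span, within a point of its end. Cut in two at their median reaction energy, +7.3 kcal/mol, these steps part so: the less uphill half has its saddle points at a median of 54%, the other half at 56%: in this class the bonds have come less far at the saddle points of the less uphill steps; this step is of the more uphill half. Three classes computed alike, in the order of their median reaction energies, each with that median and with the median of how far the bonds have come at its saddle points: 158 steps of the kind a 1,3-dipolar cycloaddition of a nitrile oxide to an alkyne: -76.0 kcal/mol, 18%; 246 steps of the kind a retro-Diels-Alder loss of carbon dioxide from the bicyclic adduct of a 2-pyrone and an alkene: -9.5 kcal/mol, 54%; this step's own class, 276 steps: +7.3 kcal/mol, 55%. In this step's class the bonds have come within 2 points of the class's median in eight of ten or more of the steps: so much to allow for on a next step of the class; less far the less uphill that next step is.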